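Student: How high is the barrier for this step, and what does its transition state look like: `COC(=O)[C:9]1=[C:7](C(=O)N(C)C)[N:5](C)[C:1](=[O:4])[C:2]1=[O:3]>>COC(=O)[C:9](/[C:7](C(=O)N(C)C)=[N:5]/C)=[C:2]=[O:3].[C-:1]#[O+:4]`?

Tutor: A forecaster with only these structures to look at would start at C1-C2, and that bond should be the weak one in the ring. The forecaster reasoned that C1 and C2 would both be electron-poor and that their bond would be intrinsically weak. It reasoned that the two adjacent carbonyl groups should destabilise the ring as well.

Before following that thought further, let us read the drawing itself. As drawn, from left to right, this step is a loss of carbon monoxide from a pyrrole-2,3-dione to an imidoylketene. The ring has five atoms: N5, C1, C2, C9 and C7. C1 carries O4, C2 carries O3, N5 carries a methyl group, C9 carries the ester group and C7 carries the dimethylamide group. Two ring bonds break, N5-C1 and C1-C2, and C1 leaves with O4 as carbon monoxide. What stays behind is an open chain. In it N5-C7 rises to a double bond, C9-C7 drops to a single bond and C2-C9 rises to a double bond, while in the carbon monoxide C1-O4 rises to a triple bond. C2 and O3 are the ketene end of that chain.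

Now back to the forecast. The forecaster reasoned that N5-C1 would have amide character, reinforced by donation from the lone pair of the methylated nitrogen. It expected N5-C1 to be the shorter of the two breaking bonds at the transition state. The forecaster reasoned that C1-C2 should stretch furthest. For the height of the climb, the forecaster judged that this ring would give up its carbon monoxide on moderate heating. It reasoned that the barrier should be read from that. The forecaster thought that the departing fragment would still be attached at the transition state, and it reasoned that the free-energy barrier should therefore sit only slightly under the enthalpic one. The forecaster pictured both breaking bonds as partly broken and the new pi system as partly formed. It concluded that the transition state would sit midway, in a central position.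

Now the calculation takes over, and we begin with the height. Energies are given in free energy (harmonic, 1 atm) at ωB97M-V/def2-TZVP//B3LYP-D3(BJ)/def2-SVP in the gas phase, unless something else is named, and a barrier is counted from the minimum at the reactant end of the path. For the step as drawn, the calculation gives a barrier of 35.6 kcal/mol in free energy (harmonic, 1 atm) above the minimum at the reactant end of the path at ωB97M-V/def2-TZVP//B3LYP-D3(BJ)/def2-SVP in the gas phase. The blind forecast of 33.0 kcal/mol for the barrier in free energy (harmonic, 1 atm) above the minimum at the reactant end of the path at ωB97M-V/def2-TZVP//B3LYP-D3(BJ)/def2-SVP in the gas phase was 2.6 kcal/mol too low. For the whole step, from the ring to the ketene and carbon monoxide, the computed energies arrive at a reaction energy of 16.9 kcal/mol in free energy (harmonic, 1 atm) between the minima at the two ends of the path at ωB97M-V/def2-TZVP//B3LYP-D3(BJ)/def2-SVP in the gas phase. The path runs in one stage.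

Next come the two breaking bonds, one at a time. The optimised structures show N5-C1 at 1.40 Å at the reactant end of the path and N5-C1 at 2.11 Å at the transition state. The forecast of 1.75 Å for N5-C1 was 0.36 Å too short. Turning to the bond between the two carbonyl carbons, the geometry runs from C1-C2 at 1.57 Å at the reactant end of the path to C1-C2 at 2.32 Å at the transition state. The forecast of 2.15 Å for C1-C2 was 0.17 Å too short.

Lengths are one measure, and there is a second one to set beside them. Bond orders are Wiberg bond orders in the IAO basis and charges are IAO charges, at B3LYP-D3(BJ)/def2-SVP. Around the ring, the computed structure has N5-C7 with a bond order of 1.73 at the transition state, C2-C9 with a bond order of 1.42 and C9-C7 with a bond order of 1.09. In the two carbonyl units it has C1-O4 with a bond order of 2.34 and C2-O3 with a bond order of 2.06.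

That leaves the two bonds that break, and the question of where the transition state lies on the path. The bond order of N5-C1 at the transition state, 0.29, is larger than that of C1-C2, 0.22. N5-C1 stands at 73% of its change in bond order at the transition state, and C1-C2 stands at 75% of its change in bond order. The pair shows a synchronicity of 0.99 at the transition state. On average the two breaking bonds stand at 74% of their change in bond order at the transition state. The blind forecast that the transition state would be central does not hold: this is a late transition state.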